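Look at the step as drawn: `N#C[C:3](=[CH2:2])[CH-:9][N+:8]#[C:1]C1CCC1>>N#C[C:3]1=[CH:9][N:8]=[C:1](C2CCC2)[CH2:2]1`. What has to be made, and what has to be broken? One new bond has to be made: C1-C2, between the carbon that carries the cyclobutyl ring and the methylene end C2. No bond is drawn as cut outright. C3-C2 drops to a single bond, C9-C3 rises to a double bond, and C1-N8, drawn triple on the left, is drawn double on the right. Now count round the product's ring: C1, C2, C3, C9 and N8 make five atoms, so the chain closes to a five-membered ring, with the cyano group on C3. As drawn, from left to right, this step is a 1,5-electrocyclisation of a C-vinyl nitrile ylide.

You have one saddle point here, and a minimum on each side of it. All three structures were optimised at B3LYP-D3(BJ)/def2-SVP, and every other level you meet below is a single point on those geometries. So what is open? How high is the barrier, and what is the reaction energy? And what do the other levels give for this same saddle point? The level is B3LYP-D3(BJ)/def2-SVP in the gas phase, the energies are given in electronic energy and a barrier is counted from the reactant at its lowest located minimum, unless something else is named. Start with the barrier: the calculation gives a 14.0 kcal/mol barrier in electronic energy above the reactant at its lowest located minimum at B3LYP-D3(BJ)/def2-SVP in the gas phase. For the step as a whole, you get a -42.4 kcal/mol reaction energy in electronic energy between the reactant and the product, each at its lowest located minimum at B3LYP-D3(BJ)/def2-SVP in the gas phase.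

Now stay with the same functional and take another basis set. What do you find? This single point brings a 12.7 kcal/mol barrier in electronic energy above the reactant at its lowest located minimum at B3LYP-D3(BJ)/6-31G(d)//B3LYP-D3(BJ)/def2-SVP in the gas phase. The step as a whole comes to a -44.7 kcal/mol reaction energy in electronic energy between the reactant and the product, each at its lowest located minimum at B3LYP-D3(BJ)/6-31G(d)//B3LYP-D3(BJ)/def2-SVP in the gas phase. With B3LYP-D3(BJ)/def2-SVP as the reference, B3LYP-D3(BJ)/6-31G(d)//B3LYP-D3(BJ)/def2-SVP gives a barrier, counted from the reactant at its lowest located minimum, that is 1.3 kcal/mol lower, in electronic energy in the gas phase.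

Next, keep that basis set and take a second functional. What comes out? You now read a 12.9 kcal/mol barrier in electronic energy above the reactant at its lowest located minimum at M06-2X/6-31G(d)//B3LYP-D3(BJ)/def2-SVP in the gas phase. Across the whole step, this single point has a -50.5 kcal/mol reaction energy in electronic energy between the reactant and the product, each at its lowest located minimum at M06-2X/6-31G(d)//B3LYP-D3(BJ)/def2-SVP in the gas phase.

Last, a third functional, on the basis set of the geometries. What does it give? Here you have a 13.2 kcal/mol barrier in electronic energy above the reactant at its lowest located minimum at PBE0-D3(BJ)/def2-SVP//B3LYP-D3(BJ)/def2-SVP in the gas phase. The step as a whole stands at a -49.3 kcal/mol reaction energy in electronic energy between the reactant and the product, each at its lowest located minimum at PBE0-D3(BJ)/def2-SVP//B3LYP-D3(BJ)/def2-SVP in the gas phase. With B3LYP-D3(BJ)/def2-SVP as the reference, PBE0-D3(BJ)/def2-SVP//B3LYP-D3(BJ)/def2-SVP moves the barrier, counted from the reactant at its lowest located minimum, by no more than 0.8 kcal/mol, in electronic energy in the gas phase: the two values count as about the same.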